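The question is how high the barrier of the step `c12c(oc(=O)c3c2oc2ccc4OC[N:1](Cc4c32)C2CC2)cc(O)cc1.C[CH2:2][Br:8]>>C[CH2:2][N@+:1]1(C2CC2)COc2ccc3oc4c5ccc(O)cc5oc(=O)c4c3c2C1.[Br-:8]` lies, and how long the two changing bonds are at its transition state.

The forecaster could see the structures and the bonds that change: N1-C2 forms and C2-Br8 breaks. It could see no number of the calculation. In the substrate, N1 is a tertiary ring nitrogen that bears the cyclopropyl group. C2 is the methylene carbon of the bromoethane and bears Br8. In the products, N1 carries a positive charge and Br8 is a bromide ion. What happens here is a halide displacement at carbon by a tertiary amine.

The forecaster reasoned that two neutral partners would become a separated pair of charges. It expected only their mutual attraction and the polarisability of the fused framework to ease that separation. The forecaster judged N1 a poor nucleophile for a tertiary amine. It reasoned that the neighbouring methylene with its oxygen would lower the electron density at N1. The cyclopropyl group should reduce basicity as well. The benzylic carbon on the other side was thought to withdraw slightly. The methyl group of the bromoethane was thought to hinder backside approach. In the forecaster's view, all of this would raise the barrier. Some relief should come from bromide as a good leaving group. The forecaster expected C2-Br8 to be strongly stretched at the transition state, with the bromine carrying much of the negative charge. N1-C2 should stay somewhat longer there than in the product. The forecaster guessed one figure for the barrier and one distance for each of the two bonds.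

A neural network potential named OrbMol v2 provided both geometries and energies. Gas-phase electronic energy is meant, counted from the complex of the two partners, if nothing else is said.

How high is the step? The calculation yields a barrier that comes to 31.7 kcal/mol. The blind forecast of 28.0 kcal/mol for the barrier lies 3.7 kcal/mol under the calculated value. The barrier comes from a single starting conformer.

Now the bonds themselves. The charges and the Wiberg bond orders were taken from GFN2-xTB. The saddle point carries an N1-C2 bond order of 0.35 at the saddle beside a C2-Br8 bond order of 0.51.

For the bond to bromine, the computed structures have C2-Br8 of length 1.95 Å at the path's start and a C2-Br8 distance of 2.57 Å at the transition state. The forecast of 2.55 Å for C2-Br8 is 0.02 Å shorter than the calculated value.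

The new bond comes next, with N1-C2 of length 1.52 Å at the product end of the path and an N1-C2 distance of 1.96 Å at the saddle point. The forecast of 2.05 Å for N1-C2 is 0.09 Å longer than the calculated value. The potential was trained to match ωB97M-V in def2-TZVPD.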